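`C[CH2:6][S:9][S@:7](c1ccco1)=[O:8]`

How high is the barrier of this step, and how far does the number differ from one level of theory to another?

Begin with the ring of five atoms at the saddle point, C6, S9, S7, O8 and H6, in the step `C[CH2:6][S:9][S@:7](c1ccco1)=[O:8]>>C[CH:6]=[S:9].c1coc([S:7][OH:8])c1`. In the reactant, C6 carries H6 and is bonded to S9; S9 is bonded to S7, and S7 holds O8. The new bond H6-O8 forms, H6-C6 breaks and S9-S7 breaks. C6-S9 rises to a double bond, and S7-O8 drops to a single bond.

The step drawn here, read from left to right, is a syn elimination of a thiosulfinate over five centres, giving a thiocarbonyl compound and a sulfenic acid.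

The saddle point and the minima on both sides were optimised at B3LYP-D3(BJ)/def2-SVP, and each other level here is a single point on those structures. What does going to another level do to the barrier? And how high is the barrier at each level? Let us take these slowly, one at a time.

Here the level is B3LYP-D3(BJ)/def2-SVP in the gas phase, energies are told in electronic energy and a barrier is measured from the reactant at its lowest located minimum, save where something else is named.

Take first the level that keeps the functional of the optimisation and changes the basis set. From B3LYP-D3(BJ)/def2-SVP to B3LYP-D3(BJ)/def2-TZVP//B3LYP-D3(BJ)/def2-SVP the barrier, counted from the reactant at its lowest located minimum, rises by 8.7 kcal/mol; both barriers are in electronic energy in the gas phase. Two further levels keep that basis set and take another functional each. From B3LYP-D3(BJ)/def2-SVP to PBE0-D3(BJ)/def2-TZVP//B3LYP-D3(BJ)/def2-SVP the barrier, counted from the reactant at its lowest located minimum, rises by 9.4 kcal/mol; both barriers are in electronic energy in the gas phase. From B3LYP-D3(BJ)/def2-SVP to ωB97X-D/def2-TZVP//B3LYP-D3(BJ)/def2-SVP the barrier, counted from the reactant at its lowest located minimum, rises by 13.0 kcal/mol; both barriers are in electronic energy in the gas phase. The remaining level differs in functional and in basis set. From B3LYP-D3(BJ)/def2-SVP to M06-2X/6-311+G(d,p)//B3LYP-D3(BJ)/def2-SVP the barrier, counted from the reactant at its lowest located minimum, rises by 4.7 kcal/mol; both barriers are in electronic energy in the gas phase.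

Now the barriers themselves, in the same order of levels. The step starts the list with a 16.8 kcal/mol barrier in electronic energy above the reactant at its lowest located minimum at B3LYP-D3(BJ)/def2-SVP in the gas phase. The single point with the other basis set gives a 25.5 kcal/mol barrier in electronic energy above the reactant at its lowest located minimum at B3LYP-D3(BJ)/def2-TZVP//B3LYP-D3(BJ)/def2-SVP in the gas phase. The next entry is a 26.2 kcal/mol barrier in electronic energy above the reactant at its lowest located minimum at PBE0-D3(BJ)/def2-TZVP//B3LYP-D3(BJ)/def2-SVP in the gas phase. After it stands a 29.8 kcal/mol barrier in electronic energy above the reactant at its lowest located minimum at ωB97X-D/def2-TZVP//B3LYP-D3(BJ)/def2-SVP in the gas phase. The list closes with a 21.5 kcal/mol barrier in electronic energy above the reactant at its lowest located minimum at M06-2X/6-311+G(d,p)//B3LYP-D3(BJ)/def2-SVP in the gas phase.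

One question remains: how do the two sides of the step lie against each other? Keep the same order of levels. The optimisation's own level has a reaction energy that comes to 10.3 kcal/mol in electronic energy between the separate, relaxed molecules of the two sides at B3LYP-D3(BJ)/def2-SVP in the gas phase. The basis set of the first single point brings a reaction energy that comes to 17.5 kcal/mol in electronic energy between the separate, relaxed molecules of the two sides at B3LYP-D3(BJ)/def2-TZVP//B3LYP-D3(BJ)/def2-SVP in the gas phase. The next entry is a reaction energy that comes to 21.1 kcal/mol in electronic energy between the separate, relaxed molecules of the two sides at PBE0-D3(BJ)/def2-TZVP//B3LYP-D3(BJ)/def2-SVP in the gas phase. After it stands a reaction energy that comes to 16.2 kcal/mol in electronic energy between the separate, relaxed molecules of the two sides at ωB97X-D/def2-TZVP//B3LYP-D3(BJ)/def2-SVP in the gas phase. The list closes with a reaction energy that comes to 4.7 kcal/mol in electronic energy between the separate, relaxed molecules of the two sides at M06-2X/6-311+G(d,p)//B3LYP-D3(BJ)/def2-SVP in the gas phase.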